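Which groups sit on the reacting atoms of `C[C:7](C)=[N+:2](c1cccc(Cl)c1)[BH3-:6]>>C[CH:7](C)[N:2](c1cccc(Cl)c1)[BH2:6]`? C7 carries two methyl groups and a double bond to N2. N2 carries a formal positive charge, the boron atom B6 and a phenyl ring with a chlorine atom meta to N2. B6 carries three hydrogens, H6 among them, and a formal negative charge.

As drawn, from left to right, this step is a hydride shift from boron to carbon in the Lewis adduct of a borane and an imine. The step starts from the Lewis adduct of the borane and the imine, and the B-N bond stays; the saddle point and the path are computed here for that adduct alone, in the gas phase.

Which bonds change, and between which named atoms? H6 is the hydrogen that moves: the B6-H6 bond breaks, and the H6-C7 bond forms. C7-N2 drops to a single bond. B6 and C7 are both bonded to N2, so H6 passes between two neighbours of the same nitrogen.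

What is new in the product? C7 now bears the former H6 beside its two methyl groups, an isopropyl group on N2, and it has four single bonds. B6 bears two hydrogens, and N2 and B6 are both neutral as drawn.

Barriers from the reactant at its lowest located minimum, in electronic energy, in the gas phase, on geometries optimised at B3LYP-D3(BJ)/def2-SVP.

From B3LYP-D3(BJ)/def2-SVP to B3LYP-D3(BJ)/def2-TZVP this step's barrier goes from 25.2 kcal/mol to 25.4 kcal/mol: by +0.2 kcal/mol.

Among the 108 steps of its class computed alike the median move is +0.3 kcal/mol; between -0.4 kcal/mol and +0.7 kcal/mol lie eight of ten: this step lies inside that span.

At +0.3 kcal/mol the class's median move adds little, so the allowance matters most; the class's median added to the barrier at B3LYP-D3(BJ)/def2-SVP estimates the barrier at B3LYP-D3(BJ)/def2-TZVP for a next step computed alike, 0.7 kcal/mol being the allowance: it held in eight of ten or more of these steps.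

This step's own two misses: 0.2 kcal/mol with nothing added, 0.1 kcal/mol with the median added (25.5 kcal/mol against 25.4 kcal/mol); the second is within the allowance.

This step is itself among the 108 steps counted.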